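Which bonds have to be made and broken between the named atoms of `C[CH:9](C)[CH2:5][OH:8].O=[C:3]=[O:6]>>C[CH:9](C)[C:3](=O)[OH:6].[O:8]=[CH2:5]`?

The steps of one class all share one pattern of changing bonds between the same elements; in this step a carbon-carbon bond forms, a hydrogen-oxygen bond forms, a carbon-carbon bond breaks, a hydrogen-oxygen bond breaks, a carbon-oxygen single bond becomes a double bond and a carbon-oxygen double bond becomes a single bond; the members are steps that start from two molecules, taken from a public data set and computed anew. In the steps of one class the same bonds change and the same ones share an atom; the members have at most 10 non-hydrogen atoms.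

What are the two molecules? `C[CH:9](C)[CH2:5][OH:8]` is isobutanol, an alcohol. Its methylene carbon C5 bears the hydroxyl oxygen O8, and O8 carries H8. C5 is joined to the methine carbon C9, which bears two methyl groups and one hydrogen. `O=[C:3]=[O:6]` is carbon dioxide: its carbon C3 is double-bonded to O6 and to a second oxygen that has no label.

Where does each bond change? C9-C5 breaks and C9-C3 forms, handing C9 from the methylene carbon to the carbon of carbon dioxide. O8-H8 breaks and O6-H8 forms, handing H8 from O8 to O6. C5-O8 rises to a double bond, and C3-O6 drops to a single bond. At the saddle point the reacting atoms form a ring of six atoms: C9, C3, O6, H8, O8 and C5.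

What is new in the products? `C[CH:9](C)[C:3](=O)[OH:6]` is isobutyric acid, in which C9 now bears the carboxyl carbon C3, and O6 is the hydroxyl oxygen of that acid group. `[CH2:5]=[O:8]` is formaldehyde, with C5 as its carbon and O8 as its carbonyl oxygen.

Gas phase, electronic energies, barriers from the separated molecules; the geometries come from B3LYP-D3(BJ)/def2-SVP. -5.5 kcal/mol: by so much this step's barrier moves from B3LYP/def2-SVP, 81.0 kcal/mol, to B3LYP-D3(BJ)/def2-SVP, 75.5 kcal/mol. Eight of ten of the 119 steps of its class computed alike show a move between -8.1 kcal/mol and -5.0 kcal/mol, with a median of -6.4 kcal/mol: this step lies inside that span. With the median of the class added, the barrier at B3LYP/def2-SVP met the one at B3LYP-D3(BJ)/def2-SVP within 1.7 kcal/mol in eight of ten or more of the counted steps; the same sum and allowance serve for a next step computed alike. Taken as it is, this step's barrier at B3LYP/def2-SVP misses the one at B3LYP-D3(BJ)/def2-SVP by 5.5 kcal/mol; with the median added the sum reads 74.6 kcal/mol and misses by 0.9 kcal/mol: within the allowance. This step belongs to the 119 steps counted.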